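Student: In `Cc1ccc[c:7]([C:5](=[O:3])[N-:2][N+:6](C)(C)C)c1>>Cc1ccc[c:7]([N:2]=[C:5]=[O:3])c1.C[N:6](C)C`, which of the two bonds at N2 moves first, the one to C7 or the one to N6?

Tutor: Let us begin by reading the left side of that drawing, atom by atom. N2 carries a negative formal charge and stands between two neighbours: the carbonyl carbon C5 and N6, a positively charged nitrogen with three methyl groups. C5 also holds O3 and is joined to C7, a carbon of the benzene ring. That ring bears one methyl group, at the meta position relative to C7.

As drawn, from left to right, this step is a Curtius-type rearrangement of an N-acyl aminimide, the carbon group passing from the acyl carbon to nitrogen as the tertiary amine leaves.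

Now compare the two sides of the drawing. C7-N2 forms, while C7-C5 and N2-N6 break. C5-N2 rises to a double bond. That leaves three questions for us. Does anything sit between the two ends? How far has each bond travelled at the saddle point? And how high is the climb?

Take the first question. The path has a single stage.

Next comes the geometry. The starting structure has C7-C5 measuring 1.51 Å at the reactant end of the path and N2-N6 measuring 1.46 Å. At the saddle point, the optimised structure has lengths of 1.89 Å for C7-N2 and 1.64 Å for C7-C5 and 2.18 Å for N2-N6 at the transition state. The new bond finishes with C7-N2 measuring 1.39 Å at the product end of the path.

Lengths alone give no common scale for three different bonds, and bond orders supply one: by bond order is meant the Wiberg bond order in the IAO basis, by charge the IAO charge, at B3LYP-D3(BJ)/def2-SVP. N2-N6 stands at 73% of its change in bond order at the transition state. C7-N2 stands at 35% of its change in bond order, and C7-C5 stands at 37% of its change in bond order. The three forming and breaking bonds have made 49% of their change in bond order on average, and the transition state is central.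

Back to what you asked: along the path C7-N2 lags behind N2-N6. The remaining breaking bond can be placed as well: along the path N2-N6 changes before C7-C5.

What becomes of the departing nitrogen on the way? The calculation has N6 with a charge of 0.17 e at the reactant end of the path and N6 with a charge of -0.11 e at the transition state.

Only now do we turn to energies. Here, unless something else is named, an energy here is an electronic energy at ωB97X-D/def2-SVP on geometries from B3LYP-D3(BJ)/def2-SVP in the gas phase and a barrier is counted from the minimum at the reactant end of the path. For this step, the calculation arrives at a 39.7 kcal/mol barrier at ωB97X-D/def2-SVP//B3LYP-D3(BJ)/def2-SVP in the gas phase, in electronic energy, above the minimum at the reactant end of the path.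

And where does the step end? Its end point lies at a reaction energy of -27.0 kcal/mol at ωB97X-D/def2-SVP//B3LYP-D3(BJ)/def2-SVP in the gas phase, in electronic energy, between the minima at the two ends of the path.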